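As drawn, the step is `C=[C:5]([OH:7])[CH:8]1C[O:6]1>>C=[C:5]1[O:6]C[CH:8]1[OH:7]`. The left-hand structure holds a three-membered ring of one oxygen and two carbons, an epoxide, with an enol group next to it. In it, O6 is the ring oxygen and C8 the ring carbon that carries C5; C5 bears the hydroxyl oxygen O7 and the double bond to a methylene end. The right-hand structure holds a four-membered ring of one oxygen and three carbons. Here O6 stands in the ring between C5 and the ring methylene carbon, C8 carries the hydroxyl oxygen O7, and C5 keeps its double bond to the methylene end. C8-O6 and C5-O7 break, C8-O7 and C5-O6 form, and C5 and C8 stay joined to each other. At the transition state the reacting atoms form a ring of four atoms, C5, O7, C8 and O6 in turn.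

Barriers are counted from the minimum at the reactant end of the path; unless something else is named they are given in electronic energy, in the gas phase, at B3LYP-D3(BJ)/def2-SVP. Throughout, the bond orders are of Wiberg's kind, in the IAO basis. O7 and C8 are the pair to watch, with O6 and C5 as the second pair. In the calculation, 2% into the stretch of the path in which the bonds change, the electronic energy at B3LYP-D3(BJ)/def2-SVP in the gas phase stands at 22.9 kcal/mol above the minimum at the reactant end of the path; C8-O7 is 2.12 Å long (bond order 0.06), C5-O6 is 2.52 Å long (0.02), C8-O6 is 1.57 Å long (0.85), C5-O7 is 1.46 Å long (0.95).

Where does the transition state lie? The transition state comes at 47% of the stretch of the path in which the bonds change. How high is that saddle point? The calculation gives a barrier of 90.2 kcal/mol in electronic energy above the minimum at the reactant end of the path at B3LYP-D3(BJ)/def2-SVP in the gas phase. Beside it stands a barrier of 92.5 kcal/mol in electronic energy above the minimum at the reactant end of the path at ωB97M-V/def2-TZVP//B3LYP-D3(BJ)/def2-SVP in the gas phase. How far have the four bonds changed at that point? The four forming and breaking bonds have made 53% of their change in bond order at the transition state, on average: by that measure (under 40% early, over 60% late) it is central; where it lies on the way, in per cent of the stretch, is another measure. Which of the two new bonds has come further there, C8-O7 or C5-O6? At the transition state, C8-O7 is further along than C5-O6. Do the four bonds change together or one after the other? Along the path C5-O6 lags behind C8-O6, and along the path C5-O6 lags behind C5-O7. Along the path C8-O7 changes before C5-O6. The path runs in one stage.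

The bonds to read next are C8-O7 and C5-O6. On the computed path, 51% into the stretch of the path in which the bonds change, the electronic energy at B3LYP-D3(BJ)/def2-SVP in the gas phase stands at 89.6 kcal/mol above the minimum at the reactant end of the path; C8-O7 is 1.67 Å long (bond order 0.64), C5-O6 is 2.30 Å long (0.27), C8-O6 is 2.04 Å long (0.20), C5-O7 is 1.92 Å long (0.37). The point at 51% of that stretch is not the path's end: its energy stands 94.2 kcal/mol above the minimum at the product end of the path. The step has a reaction energy of -4.6 kcal/mol in electronic energy between the minima at the two ends of the path at B3LYP-D3(BJ)/def2-SVP in the gas phase.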